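Start with the groups around the reacting atoms in the drawing: `COC(=O)[c:7]1c(=O)o[cH:9][cH:5][cH:3]1.Cl[CH:1]=[CH2:4]>>COC(=O)[C@@:7]12C(=O)O[C@@H:9]([CH:5]=[CH:3]1)[C@H:1](Cl)[CH2:4]2`. As drawn, from left to right, this step is a Diels-Alder reaction of a 2-pyrone with an alkene. The left-hand molecule, `COC(=O)[c:7]1[cH:3][cH:5][cH:9]oc1=O`, is a six-membered ring of five carbons and one oxygen, with a ring carbonyl beside that oxygen. C7 carries the methyl ester group and stands next to the ring carbonyl carbon. C9 carries a hydrogen and is bonded directly to the ring oxygen. C3 and C5, each with a hydrogen, complete the ring between C7 and C9. The other molecule, `[CH2:4]=[CH:1]Cl`, is vinyl chloride: C1 bears the chlorine and a hydrogen, and C4 is the methylene end. The product is `COC(=O)[C@:7]12[CH:3]=[CH:5][C@H:9](OC1=O)[C@H:1](Cl)[CH2:4]2`. In it, C7-C4 is a new bond and C9-C1 is a new bond. C4-C1 drops to a single bond. C7-C3 and C5-C9 each drop to a single bond, and C3-C5 rises to a double bond. C7 now has four carbon neighbours: the ester carbon, the ring carbonyl carbon, C3 and C4. The chlorine stands on C1, next to C9. C7 and C9 are the bridgeheads of a bicyclic lactone, joined by three bridges of two atoms each: the carbonyl carbon with the ring oxygen, C3 with C5, and C4 with C1. Reaction energies are differences between the separate, relaxed molecules of the two sides; the energies are electronic, in the gas phase; one set of geometries, optimised at B3LYP-D3(BJ)/def2-SVP, serves both levels. For this step the calculation gives a reaction energy of -26.0 kcal/mol at B3LYP-D3(BJ)/def2-SVP and of -31.5 kcal/mol at ωB97M-V/def2-TZVP, a shift of -5.5 kcal/mol. Within the class, over 317 counted steps, the shift has its median at -5.2 kcal/mol; -6.4 kcal/mol to -4.2 kcal/mol holds eight of ten; this step, one of those counted, lies inside that span. With a further step of this class in hand, take 5.2 kcal/mol off the value at B3LYP-D3(BJ)/def2-SVP, and the result estimates that step's reaction energy at ωB97M-V/def2-TZVP; 1.2 kcal/mol is the margin (how far that span reaches from its median); the margin is on the shift between the two levels alone, not on how accurate either level is. Worked on this step, -26.0 kcal/mol less 5.2 kcal/mol makes -31.2 kcal/mol, where ωB97M-V/def2-TZVP gives -31.5 kcal/mol; the two values lie 0.3 kcal/mol apart, inside the margin.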